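`COc1cccc([C:2](=[O:1])[CH:7]=[C:6]=[O:8])c1.C[CH:9]=[O:10]>>COc1cccc([C:2]2=[CH:7][C:6](=[O:8])[O:10][C@H:9](C)[O:1]2)c1`

`C[Si](C)(C)[C:2](=[O:1])[CH:7]=[C:6]=[O:8].C[CH:9]=[O:10]>>C[Si](C)(C)[C:2]1=[CH:7][C:6](=[O:8])[O:10][C@H:9](C)[O:1]1`

The two reactions shown share their class: either one, taken from left to right as drawn, is a [4+2] cycloaddition of an alpha-oxoketene with a carbonyl compound to a 1,3-dioxin-4-one.

One swap separates the two drawings: the group on C2 is 3-methoxyphenyl in the 3-methoxyphenyl member and trimethylsilyl in the trimethylsilyl member. Left-hand side of each reaction: two separate molecules. One is the ketene, where C2 carries the carbonyl oxygen O1 and is joined to C7, and C7 is double-bonded to C6, the ketene carbon bearing O8. The other is acetaldehyde, with its carbonyl made of C9 and O10, and it is the same partner in both reactions. Right-hand side of each: one molecule, a six-membered ring running O1, C2, C7, C6, O10, C9 and back to O1.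

Two bonds form: O1-C9 and C6-O10. Nothing leaves; every atom of the left-hand side is still there on the right. O1-C2 drops to a single bond, C7-C6 drops to a single bond, C9-O10 drops to a single bond, and C2-C7 rises to a double bond. C9, with its methyl and hydrogen, is a stereocentre between two ring oxygens on the right.

Now the group itself. In the trimethylsilyl member, silicon is bonded directly to C2 on each side, and C2 is an atom whose bonds change. In the 3-methoxyphenyl member, an aryl ring carbon is bonded to C2 on each side, and the methoxy group stands meta, two ring positions away from that carbon.

The four reaction energies are electronic energies, computed for the gas phase; right-hand side less left-hand side, taken between the separate, relaxed molecules of the two sides: that is either member's reaction energy; lower means more negative or less positive, and a lower member is named only where the two differ by more than 1.0 kcal/mol; reactants and products keep the structures optimised at B3LYP-D3(BJ)/def2-SVP, at whichever level their energy is computed.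

The 3-methoxyphenyl member's reaction energy at B3LYP-D3(BJ)/def2-SVP amounts to -34.1 kcal/mol, the trimethylsilyl member's to -37.6 kcal/mol; the two differ by 3.5 kcal/mol, with the trimethylsilyl member the lower.

The reaction energies at ωB97M-V/def2-TZVP are -32.5 kcal/mol (the 3-methoxyphenyl member) and -37.1 kcal/mol (the trimethylsilyl member), so that the trimethylsilyl member lies 4.6 kcal/mol lower.

The difference, the trimethylsilyl member's reaction energy less the 3-methoxyphenyl member's, is what a formal exchange would cost or give: the trimethylsilyl member's reaction forwards together with the 3-methoxyphenyl member's backwards.

As the level changes, the 3-methoxyphenyl member's reaction energy shifts by +1.6 kcal/mol, the trimethylsilyl member's by +0.5 kcal/mol: the difference goes from -3.5 kcal/mol to -4.6 kcal/mol, a change of 1.1 kcal/mol.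

For 824 pairs from 468 reactions of the class, one reaction energy shifts by 1.3 kcal/mol and a pair's difference by 0.6 kcal/mol (median sizes); in eight pairs out of ten the difference changes by 1.4 kcal/mol at most; of 551 pairs with a lower member at B3LYP-D3(BJ)/def2-SVP, that member is still the lower at ωB97M-V/def2-TZVP in 472, the other one in 1, and the call is too close in 78; this pair is part of that count.

If the pair is a new one of this class, the difference at B3LYP-D3(BJ)/def2-SVP is kept as the estimate at ωB97M-V/def2-TZVP, with 1.4 kcal/mol either way covering eight cases out of ten; in 472 of the 551 ranked pairs the lower member stays the same; for a single reaction energy the median shift is 1.3 kcal/mol, two times the difference's 0.6 kcal/mol or more; the accuracy of either level is not what these counts test.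

The rule, applied to this pair, misses by 1.1 kcal/mol, within the 1.4 kcal/mol allowed; the ranking is the same both times: the trimethylsilyl member lies lower at B3LYP-D3(BJ)/def2-SVP and at ωB97M-V/def2-TZVP.

How often such an estimate holds was counted on some computed cases of the class; for further cases it may hold less often.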